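`C[CH2:4][C:3](=O)[N:7]=[N+:1]=[N-:9]`

Bonds to make: C4-N7, just one. Bonds to break: C4-C3 and N7-N1, two of them. I write that down and keep it in view.

Now the structures. The reactant is `C[CH2:4][C:3](=O)[N:7]=[N+:1]=[N-:9]`. C3 carries the oxygen as a double bond. Besides the oxygen, C3 has two neighbours: C4, the methylene end of the ethyl group, and N7. From N7 a chain runs on to N1 and then N9. N1 carries the formal plus charge, N9 the formal minus charge.

The products are `C[CH2:4][N:7]=[C:3]=O` and `[N:1]#[N:9]`. I do the count. Three carbons in the reactant, three in the organic product. Three nitrogens in the reactant: N7 stays in the organic product, while N1 and N9 leave as a molecule of their own. The oxygen is on C3 at both ends. The methyl group is on C4 at both ends. Nothing comes in from outside.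

As drawn, from left to right, this step is a Curtius rearrangement.

Two further bonds differ in the drawings. C3-N7 is drawn single in the reactant and double in the organic product. N1-N9 is drawn double in the reactant and triple in the small molecule. I mark two atoms. N7 is where the new bond and one lost bond meet. C4 is where the new bond and the other lost bond meet.

So I have my questions. How high is the climb? Where on the path does the transition state lie? Do the bonds change together, or one after the other? How many stages does the path have?

I fix my terms now. Energies are given in electronic energy at B3LYP-D3(BJ)/def2-SVP in the gas phase, unless something else is named, and a barrier is counted from the minimum at the reactant end of the path. By bond order is meant the Wiberg bond order in the IAO basis, by charge the IAO charge.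

The height comes next. The calculation gives a barrier in electronic energy above the minimum at the reactant end of the path at B3LYP-D3(BJ)/def2-SVP in the gas phase that comes to 36.4 kcal/mol. Beside it I set a barrier in electronic energy above the minimum at the reactant end of the path at ωB97M-V/def2-TZVP//B3LYP-D3(BJ)/def2-SVP in the gas phase that comes to 27.8 kcal/mol.

Now the place of the saddle point. In the calculation, the transition state lies at 25% of the stretch of the path in which the bonds change. Judged by how far the bond changes have come, the transition state is early.

I turn to the sequence. Along the path N7-N1 changes before C4-N7. Likewise, along the path N7-N1 changes before C4-C3.

How does N7-N1 stand at the saddle point against the other two bonds? At the transition state, N7-N1 is further along than C4-N7. Also, at the transition state, C4-C3 is less advanced than N7-N1.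

And the path as a whole? The path runs in one stage.

Now I walk along the path. I look at C4, the atom that has to trade C3 for N7. I look at the distance from N7 to N1 as well. Three numbers for each bond's place: length, bond order, and the energy of the whole molecule beside them.

49% into the stretch of the path in which the bonds change, the electronic energy at B3LYP-D3(BJ)/def2-SVP in the gas phase stands at 23.2 kcal/mol above the minimum at the reactant end of the path; C4-N7 is 1.96 Å long (bond order 0.47), C4-C3 is 1.76 Å long (0.44), N7-N1 is 2.18 Å long (0.08).

I stay with the same three bonds and move on along the path. My eye goes to C4 again, and to the gap that has opened toward the leaving pair of nitrogens.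

97% into that stretch the energy stands at -24.8 kcal/mol; C4-N7 is 1.52 Å long (bond order 0.89), C4-C3 is 2.12 Å long (0.06), N7-N1 is 2.72 Å long (0.01). At 97% of that stretch the path is not yet at its end: the energy there lies 20.6 kcal/mol above the minimum at the product end of the path. The step has a reaction energy in electronic energy between the minima at the two ends of the path at B3LYP-D3(BJ)/def2-SVP in the gas phase that comes to -45.4 kcal/mol. For steps of this kind the more reliable ωB97M-V/def2-TZVP puts the reaction energy about 8 kcal/mol lower than B3LYP-D3(BJ)/def2-SVP does, which would make it about -53 kcal/mol for this step.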